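Student: When one saddle point can be quoted with several numbers, which of them is "the barrier" of this step?

Tutor: Take the step as drawn: `Br/[CH:1]=[CH:2]/[CH:6]=[CH2:7].FC(F)[CH:5]=[O:8]>>FC(F)[C@H:5]1[C@H:1](Br)[CH:2]=[CH:6][CH2:7][O:8]1`. Bromine sits on C1, at one end of the diene `[CH2:7]=[CH:6]/[CH:2]=[CH:1]/Br`, and C7 at the other end is a bare methylene. In the aldehyde `[O:8]=[CH:5]C(F)F`, the carbonyl carbon C5 carries the difluoromethyl group and O8 is its oxygen. The step drawn here, read from left to right, is a hetero-Diels-Alder reaction of a diene with a heterodienophile. Two bonds form, C1-C5 and C7-O8, and the product `FC(F)[C@@H:5]1[O:8][CH2:7][CH:6]=[CH:2][C@H:1]1Br` has a six-membered ring that holds O8. C2-C6 rises to a double bond. C1-C2 drops to a single bond, C6-C7 drops to a single bond and C5-O8 drops to a single bond. The transition state is the exo one, and its reacting atoms form a ring of six atoms.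

The forecaster reasoned that the two fluorines would pull density out of the carbonyl and make the aldehyde a good dienophile. The barrier should therefore sit below that of a plain aldehyde with a plain diene. The forecaster argued that the mildly withdrawing bromine on C1 would work against this. For the reaction energy, the forecaster reasoned that two pi bonds would be traded for a carbon-carbon and a carbon-oxygen single bond. A carbonyl pi bond should be strong to lose, so the step should release less than an all-carbon cycloaddition. It was still expected to run downhill.

Now we have to fix what is being counted. Unless something else is named, an energy here is an electronic energy at ωB97M-V/def2-TZVP on geometries from B3LYP-D3(BJ)/def2-SVP in the gas phase and a barrier is counted from the separated molecules. The calculation gives a 22.8 kcal/mol barrier above the separated molecules, in electronic energy at ωB97M-V/def2-TZVP//B3LYP-D3(BJ)/def2-SVP in the gas phase. The blind forecast of 22.0 kcal/mol for the barrier in electronic energy above the separated molecules at ωB97M-V/def2-TZVP//B3LYP-D3(BJ)/def2-SVP in the gas phase was 0.8 kcal/mol too low, which counts as a hit.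

Next, hold the geometries still and change only the method. Keeping the structures of the saddle point and of the minima on both sides as B3LYP-D3(BJ)/def2-SVP gave them, the barrier in electronic energy above the separated molecules in the gas phase is 15.3 kcal/mol at B3LYP-D3(BJ)/def2-SVP, 22.6 kcal/mol at B3LYP/6-31G(d), 20.1 kcal/mol at ωB97X-D/def2-SVP and 22.8 kcal/mol at ωB97M-V/def2-TZVP. Each of the two other levels also has its own shift. Set against B3LYP-D3(BJ)/def2-SVP, B3LYP/6-31G(d)//B3LYP-D3(BJ)/def2-SVP raises the barrier, counted from the separated molecules, by 7.3 kcal/mol; both barriers are in electronic energy in the gas phase. In the same way, set against B3LYP-D3(BJ)/def2-SVP, ωB97X-D/def2-SVP//B3LYP-D3(BJ)/def2-SVP raises the barrier, counted from the separated molecules, by 4.8 kcal/mol; both barriers are in electronic energy in the gas phase.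

One last comparison remains. Going from the gas phase to a conductor-like polarizable continuum model of acetonitrile at B3LYP-D3(BJ)/def2-SVP, in electronic energy, moves the barrier, counted from the separated molecules, by 0.8 kcal/mol: the two values count as about the same. Next, going from the gas phase to the SMD (solvation model based on density) continuum model of acetonitrile at B3LYP-D3(BJ)/def2-SVP, in electronic energy, moves the barrier, counted from the separated molecules, by 0.5 kcal/mol: the two values count as about the same. Likewise, going from the gas phase to a conductor-like polarizable continuum model of toluene at B3LYP-D3(BJ)/def2-SVP, in electronic energy, moves the barrier, counted from the separated molecules, by 0.5 kcal/mol: the two values count as about the same. Finally, going from the gas phase to the SMD (solvation model based on density) continuum model of toluene at B3LYP-D3(BJ)/def2-SVP, in electronic energy, moves the barrier, counted from the separated molecules, by 0.4 kcal/mol: the two values count as about the same.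

That leaves where the step leads. The path ends with a reaction energy that comes to -32.0 kcal/mol between the minima at the two ends of the path, in electronic energy at ωB97M-V/def2-TZVP//B3LYP-D3(BJ)/def2-SVP in the gas phase. The geometry's own level gives a reaction energy that comes to -30.4 kcal/mol between the minima at the two ends of the path, in electronic energy at B3LYP-D3(BJ)/def2-SVP in the gas phase. The relaxed molecules give a reaction energy that comes to -32.2 kcal/mol between the separate, relaxed molecules of the two sides, in electronic energy at ωB97M-V/def2-TZVP//B3LYP-D3(BJ)/def2-SVP in the gas phase. The blind forecast of -21.0 kcal/mol for the reaction energy in electronic energy between the separate, relaxed molecules of the two sides at ωB97M-V/def2-TZVP//B3LYP-D3(BJ)/def2-SVP in the gas phase was 11.2 kcal/mol too high.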